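Two bonds have to be made in `C[C:7](=[O:5])[CH:2]=[C:3]=[O:4].C1CC1[C:1]#[CH:6]>>C[c:7]1[o:5][c:1](C2CC2)[cH:6][c:3](=[O:4])[cH:2]1`, O5-C1 and C3-C6, and no bond has to be broken outright. As drawn, from left to right, this step is a [4+2] cycloaddition of an alpha-oxoketene with an alkyne to a 4H-pyran-4-one. The alpha-oxoketene `C[C:7](=[O:5])[CH:2]=[C:3]=[O:4]` supplies a chain of five reacting atoms: O5, C7, C2, C3 and O4. O5 is the oxygen of the ketone group on C7. C7 also carries a methyl group and is bonded to C2. C2 bears one hydrogen and is doubly bonded to C3, and C3 is doubly bonded to O4. C3 therefore has two double bonds and carries no hydrogen and no carbon substituent. The alkyne `[CH:6]#[C:1]C1CC1` supplies C1 and C6, joined by a triple bond. C1 carries a cyclopropyl group, and C6 is the terminal alkyne carbon, with one hydrogen on it. The cyclopropyl group is a three-membered carbon ring, and it is untouched in the step as drawn.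

The new bond O5-C1 joins the ketone oxygen to the alkyne carbon that bears the cyclopropyl group. The new bond C3-C6 joins the carbon that carries O4 to the terminal alkyne carbon. The product `C[c:7]1[cH:2][c:3](=[O:4])[cH:6][c:1](C2CC2)[o:5]1` has a six-membered ring with one oxygen atom in it. Going round that ring, the atoms are O5, C1, C6, C3, C2 and C7, and then O5 again. Four of them, O5, C7, C2 and C3, come from the alpha-oxoketene, and two, C1 and C6, come from the alkyne.

The bonds already present change with the new connections. O5-C7 drops to a single bond, and C7-C2 rises to a double bond. C2-C3 drops to a single bond, and C1-C6 drops to a double bond. C3-O4 is drawn as a double bond on both sides of the arrow, and in the product O4 is the ring's ketone oxygen. In the product the methyl group stands on C7, next to O5 and C2. The cyclopropyl group stands on C1, next to O5 and C6. C2 and C6 each keep their hydrogen and flank C3. A bond's progress is the share made of its change in Wiberg bond order from end to end of the path; the energies, electronic, in the gas phase, at B3LYP-D3(BJ)/def2-SVP, count from the complex of the two partners. The step has a barrier of 16.9 kcal/mol and a reaction energy of -57.3 kcal/mol. At the saddle point O5-C1 measures 2.52 Å (bond order 0.06) and C3-C6 measures 1.91 Å (bond order 0.44). 23%: so far, on the mean, the two forming bonds have come at the saddle point; over 286 steps of the class, computed alike, the median is 24%, and the middle eight tenths run from 15% to 27%: this step lies inside that span. Up to a reaction energy of -58.4 kcal/mol, their median, these steps make up the more downhill half, with saddle points at a median of 23%; the other half at 25%: in this class the bonds have come less far at the saddle points of the more downhill steps; this step is of the less downhill half. Beside two other classes computed alike, from the most downhill on, each with its median reaction energy and the median of how far the bonds have come at its saddle points: this step's own class, 286 steps: -58.4 kcal/mol, 24%; 127 steps of the kind a [3,3]-sigmatropic rearrangement of an allylic imidate to an amide (the Overman type): -20.0 kcal/mol, 45%; 322 steps of the kind a loss of carbon monoxide from a furan-2,3-dione to an alpha-oxoketene: +19.0 kcal/mol, 68%. Of every 100 steps of this step's class 0 have the bond in O5-C1's place further along at the saddle point, 66 the one in C3-C6's place, and in 34 the two are level or no call can be made; in this step C3-C6 is the further along. In this step's class the bonds have come within 9 points of the class's median in eight of ten or more of the steps: so much to allow for on a next step of the class; less far the more downhill that next step is.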